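`O=S(=O)(c1ccccc1)[CH:6]=[N+:2]=[N-:8].C/[CH:9]=[CH:7]\C=O`

The ring of reacting atoms at the saddle point has five members, C6, N2, N8, C7 and C9, and the labels in `O=S(=O)(c1ccccc1)[CH:6]=[N+:2]=[N-:8].C/[CH:9]=[CH:7]\C=O>>C[C@@H:9]1[C@H:6](S(=O)(=O)c2ccccc2)[N:2]=[N:8][C@@H:7]1C=O` pick them out. Start with the left side. `[N-:8]=[N+:2]=[CH:6]S(=O)(=O)c1ccccc1` is a diazo compound: C6 carries one hydrogen and a phenylsulfonyl group, and it is tied to a chain of two nitrogens, with N2 in the middle bearing a formal plus charge and N8 at the end bearing a formal minus charge. That makes three atoms in a row, C6, N2 and N8, with C6 and N8 at the two ends. `C/[CH:9]=[CH:7]\C=O` is an unsaturated aldehyde of four carbons: the double bond C9-C7 has a methyl group on C9 and the formyl group on C7, and as drawn those two groups stand on the same side of that double bond. It brings two atoms to the ring. Three atoms and two atoms make the five at the saddle point, where the formyl group's C=O is s-cis to the reacting double bond C9-C7.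

The right side shows how the ends are joined. In `C[C@@H:9]1[C@H:6](S(=O)(=O)c2ccccc2)[N:2]=[N:8][C@@H:7]1C=O` C6 is bonded to C9 and N8 is bonded to C7, so the carbon with the sulfonyl group meets the carbon with the methyl group, and the end nitrogen meets the carbon with the formyl group. The product is a ring of three carbons and two nitrogens, with a double bond between N2 and N8 and no formal charge on any atom. The methyl, sulfonyl and formyl groups all stay outside that ring, and C6, C7 and C9 are stereocentres as drawn, each with one hydrogen. How high is the barrier to this ring closure?

Each number in a solvent rests on single points at the gas-phase geometries, in electronic energy at B3LYP-D3(BJ)/def2-SVP, and is set against the gas phase; the barrier is counted from the complex of the two partners; up to 0.5 kcal/mol counts as about the same. For this ring closure the calculation gives a barrier of 16.2 kcal/mol in the gas phase. Acetonitrile leaves the barrier unchanged to the tenth of a kcal/mol in the conductor-like model and lowers it by 1.1 kcal/mol in SMD: the first counts as about the same as in the gas phase. Toluene leaves the barrier unchanged to the tenth of a kcal/mol in the conductor-like model and lowers it by 0.9 kcal/mol in SMD: the first counts as about the same as in the gas phase. In the conductor-like model the barrier comes out about the same in acetonitrile and in toluene: 0.0 kcal/mol apart. Charges are IAO charges. The labelled atoms are the diazo carbon C6, the middle nitrogen N2, the end nitrogen N8 and the two alkene carbons C7 and C9; at them C6-C9 and N8-C7 form, C6-N2 drops to a single bond, C9-C7 drops to a single bond, and N8-N2 is drawn as a double bond on both sides. Signs aside, the labelled atoms bear 0.24 e less charge at the transition state than at the reactant end of the path. In every 100 steps computed alike whose labelled atoms bear over 0.10 e less charge, signs aside, at the transition state, acetonitrile in the conductor-like model lowers the barrier in 30, raises it in 35 and leaves it about the same in 35: this step belongs to the 35 with about the same barrier; in SMD acetonitrile lowers this step's barrier.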